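`F[C:2]([CH:6]=[CH2:1])=[CH2:7].C[C:3](c1ncco1)=[S:4]`

Notes to self, one saddle point at several levels.

Six reacting atoms make the ring at the saddle point, C1, C6, C2, C7, C3 and S4, and the shape there is exo. The reaction as drawn: `F[C:2]([CH:6]=[CH2:1])=[CH2:7].C[C:3](c1ncco1)=[S:4]>>C[C@:3]1(c2ncco2)[CH2:7][C:2](F)=[CH:6][CH2:1][S:4]1`. The step drawn here, read from left to right, is a hetero-Diels-Alder reaction of a diene with a thiocarbonyl compound.

Read the partners off the structures. C2 carries the fluorine and sits between the methylene end C7 and C6, which leads on to the other methylene end, C1. C3 carries a methyl group and a five-membered ring with nitrogen and oxygen in it, and S4 is double-bonded to C3. Two new bonds are needed: C7-C3 forms and C1-S4 forms. In the drawn product, C3-S4 drops to a single bond, C7-C2 drops to a single bond, C6-C1 drops to a single bond, and C2-C6 rises to a double bond.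

The saddle point and the minima on both sides were optimised at B3LYP-D3(BJ)/def2-SVP, and every other level here is a single point on those geometries. How high is the barrier at the geometry's own level? What do the single points give for the same saddle point? How far does each lie from the starting number?

Unless something else is named, barriers are counted from the separated molecules and given in electronic energy, in the gas phase, at B3LYP-D3(BJ)/def2-SVP. The geometry's own level gives a barrier that comes to 5.9 kcal/mol in electronic energy above the separated molecules at B3LYP-D3(BJ)/def2-SVP in the gas phase. The first single point gives a barrier that comes to 16.6 kcal/mol in electronic energy above the separated molecules at B3LYP/6-31G(d)//B3LYP-D3(BJ)/def2-SVP in the gas phase. With the other basis set, the saddle point has a barrier that comes to 16.3 kcal/mol in electronic energy above the separated molecules at B3LYP/def2-SVP//B3LYP-D3(BJ)/def2-SVP in the gas phase. Next on my list comes a barrier that comes to 4.0 kcal/mol in electronic energy above the separated molecules at PBE0-D3(BJ)/def2-SVP//B3LYP-D3(BJ)/def2-SVP in the gas phase. Two single points remain. One of them has a barrier that comes to 10.4 kcal/mol in electronic energy above the separated molecules at ωB97X-D/def2-SVP//B3LYP-D3(BJ)/def2-SVP in the gas phase. The other has a barrier that comes to 11.9 kcal/mol in electronic energy above the separated molecules at ωB97X-D/6-311+G(d,p)//B3LYP-D3(BJ)/def2-SVP in the gas phase.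

Now the step as a whole, from one side of the arrow to the other. The geometry's own level gives a reaction energy of -36.3 kcal/mol in electronic energy between the separate, relaxed molecules of the two sides at B3LYP-D3(BJ)/def2-SVP in the gas phase. The first two single points give a reaction energy of -25.2 kcal/mol in electronic energy between the separate, relaxed molecules of the two sides at B3LYP/6-31G(d)//B3LYP-D3(BJ)/def2-SVP in the gas phase and a reaction energy of -26.2 kcal/mol in electronic energy between the separate, relaxed molecules of the two sides at B3LYP/def2-SVP//B3LYP-D3(BJ)/def2-SVP in the gas phase. Then comes a reaction energy of -45.8 kcal/mol in electronic energy between the separate, relaxed molecules of the two sides at PBE0-D3(BJ)/def2-SVP//B3LYP-D3(BJ)/def2-SVP in the gas phase. The final pair has a reaction energy of -43.0 kcal/mol in electronic energy between the separate, relaxed molecules of the two sides at ωB97X-D/def2-SVP//B3LYP-D3(BJ)/def2-SVP in the gas phase and a reaction energy of -39.2 kcal/mol in electronic energy between the separate, relaxed molecules of the two sides at ωB97X-D/6-311+G(d,p)//B3LYP-D3(BJ)/def2-SVP in the gas phase.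

Back to the barrier, and to the gap between each single point and the geometry's own level, in the same order. First, from B3LYP-D3(BJ)/def2-SVP to B3LYP/6-31G(d)//B3LYP-D3(BJ)/def2-SVP the barrier, counted from the separated molecules, rises by 10.7 kcal/mol; both barriers are in electronic energy in the gas phase. Second, from B3LYP-D3(BJ)/def2-SVP to B3LYP/def2-SVP//B3LYP-D3(BJ)/def2-SVP the barrier, counted from the separated molecules, rises by 10.4 kcal/mol; both barriers are in electronic energy in the gas phase. Third, from B3LYP-D3(BJ)/def2-SVP to PBE0-D3(BJ)/def2-SVP//B3LYP-D3(BJ)/def2-SVP the barrier, counted from the separated molecules, falls by 1.9 kcal/mol; both barriers are in electronic energy in the gas phase. Fourth, from B3LYP-D3(BJ)/def2-SVP to ωB97X-D/def2-SVP//B3LYP-D3(BJ)/def2-SVP the barrier, counted from the separated molecules, rises by 4.5 kcal/mol; both barriers are in electronic energy in the gas phase. Finally, from B3LYP-D3(BJ)/def2-SVP to ωB97X-D/6-311+G(d,p)//B3LYP-D3(BJ)/def2-SVP the barrier, counted from the separated molecules, rises by 6.0 kcal/mol; both barriers are in electronic energy in the gas phase.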